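In the reaction `C[C:3]1=[CH:9][C@@H:5](Cl)[O:1]1>>C[C:3](/[CH:9]=[CH:5]\Cl)=[O:1]`, a methyl group sits on C3, a chlorine atom and a hydrogen sit on C5, and C9, which lies between these two carbons, bears one hydrogen. The step drawn here, read from left to right, is a four-electron ring opening of a 2H-oxete.

The reactant, `C[C:3]1=[CH:9][C@@H:5](Cl)[O:1]1`, has a four-membered ring of one oxygen and three carbons, closed in the sequence O1, C3, C9, C5. Its one double bond, C3-C9, lies inside the ring and joins the carbon that bears the methyl group to the carbon that bears a hydrogen. O1 links the two ends of the three-carbon chain: on one side it is bonded to C3, a carbon of the double bond, and on the other to C5, the saturated ring carbon. C5 therefore carries oxygen and chlorine on the same atom, and it is the one stereocentre of the reactant, drawn with a single configuration.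

Four bonds change, all of them bonds of the ring. O1-C5 breaks, so the ring opens, and no new sigma bond forms anywhere in the step. O1-C3 rises to a double bond. C9-C5 rises to a double bond. C3-C9 drops to a single bond. The methyl group, the chlorine atom and the hydrogens stay on the carbons that hold them.

The product, `C[C:3](=[O:1])/[CH:9]=[CH:5]\Cl`, is an open chain. In it, C3 bears a carbonyl oxygen, O1, and C5 is a vinylic carbon bearing chlorine, drawn cis to C3 across the new double bond. Both barriers are electronic energies in the gas phase, counted from the reactant at its lowest located minimum, on geometries from B3LYP-D3(BJ)/def2-SVP. -0.7 kcal/mol: by so much this step's barrier moves from B3LYP/def2-SVP, 32.0 kcal/mol, to B3LYP-D3(BJ)/def2-SVP, 31.3 kcal/mol. For that change the class's median is -0.5 kcal/mol over 206 steps computed alike; eight of ten lie between -0.9 kcal/mol and 0.0 kcal/mol; this step lies inside that span. Between B3LYP/def2-SVP and B3LYP-D3(BJ)/def2-SVP the class's median move is small, -0.5 kcal/mol: on a next step of this class computed alike it is the allowance that counts: 0.5 kcal/mol around the barrier at B3LYP/def2-SVP with the median added, as in eight of ten or more of these steps. On this step itself 32.0 kcal/mol with the median added gives 31.5 kcal/mol, 0.2 kcal/mol from the 31.3 kcal/mol at B3LYP-D3(BJ)/def2-SVP: within that allowance.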